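The bonds to be made and broken are named by the labels in `CC(=O)N(C)[C@H:4](C)[CH2:9][N+:8](C)(C)[O-:6]>>CC(=O)N(C)[C:4](C)=[CH2:9].C[N:8](C)[OH:6]`: H4-O6 forms, while H4-C4 and C9-N8 break. As drawn, from left to right, this step is a Cope elimination. The reactant `CC(=O)N(C)[C@H:4](C)[CH2:9][N+:8](C)(C)[O-:6]` is an amine oxide. N8 bears two methyl groups, the methylene carbon C9 and O6, and it carries the formal positive charge; O6, bonded to N8 alone, carries the formal negative charge. C9 is joined directly to C4, a stereocentre that bears H4, a methyl group and the nitrogen of an amide, and that nitrogen also carries a methyl group and an acetyl group. H4 and N8 therefore stand on neighbouring carbons. The step gives two molecules. The first, `[CH2:9]=[C:4](C)N(C)C(C)=O`, is an enamide in which C4-C9 rises to a double bond; C4 is no longer a stereocentre, and C9 is now a terminal methylene carbon. The second, `C[N:8](C)[OH:6]`, is a neutral hydroxylamine in which O6 now bears the former H4 and N8 has lost its formal charge. The geometries come from B3LYP-D3(BJ)/def2-SVP; the barriers, electronic energies in the gas phase, count from the reactant at its lowest located minimum. +0.2 kcal/mol: by so much this step's barrier moves from B3LYP/def2-SVP, 19.2 kcal/mol, to B3LYP-D3(BJ)/def2-SVP, 19.4 kcal/mol. Its class, 58 steps computed alike, has a median of +0.6 kcal/mol for that change, with eight of ten from -0.2 kcal/mol to +1.3 kcal/mol: this step lies inside that span. The class moves by +0.6 kcal/mol in the median, by less than its allowance; on a single step the median may help or not; the barrier at B3LYP-D3(BJ)/def2-SVP of a next step computed alike is estimated by its barrier at B3LYP/def2-SVP with the class's median added, give or take 0.8 kcal/mol: of the steps counted, eight of ten or more bear that out. Left as it stands, this step's 19.2 kcal/mol at B3LYP/def2-SVP lies 0.2 kcal/mol from its barrier at B3LYP-D3(BJ)/def2-SVP; once the median is added the distance is 0.4 kcal/mol (the sum: 19.8 kcal/mol): within the allowance; for this one step adding the median widens the miss. This step belongs to the 58 steps counted. B3LYP-D3(BJ)/def2-SVP puts this step's barrier too low: on the same geometries ωB97M-V/def2-TZVP gives 28.9 kcal/mol.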